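`CC[C@@H:5](C)[c:4]1[n:1][o:9][c:7](=O)[o:6]1>>CC[C@@H:5](C)[N:1]=[C:4]=[O:6].O=[C:7]=[O:9]`

`CCOC(=O)[C@@H:5](C)[c:4]1[n:1][o:9][c:7](=O)[o:6]1>>CCOC(=O)[C@@H:5](C)[N:1]=[C:4]=[O:6].O=[C:7]=[O:9]`

One class holds both reactions shown: taken from left to right as drawn, either one is a loss of carbon dioxide from a dioxazolone to an isocyanate (the Lossen type).

Both the ethyl member and the ethoxycarbonyl member start from the same five-membered dioxazolone ring, built from C4, N1, O9, C7 and O6, with a carbonyl oxygen on C7 outside the ring. On the left-hand side of each reaction stands one molecule, with the ring joined to C5 through C4. On the right-hand side stand two molecules. One is an isocyanate, with C5 on N1 and the chain N1, C4, O6. The other is carbon dioxide, made up of C7, its carbonyl oxygen and O9. Comparing the two sides, C5-N1 is a new bond. Three bonds are lost: C5-C4, N1-O9 and C7-O6. No ring remains on the right-hand side. C4-O6 rises to a double bond, and O9-C7 rises to a double bond. The one group that differs is on C5: the ethyl member has an ethyl group there, and the ethoxycarbonyl member has an ethoxycarbonyl group, attached through its carbonyl carbon. C5 is itself an atom whose bonds change, and the group stands directly on it on each side: with C5 bound to C4 on the left and to N1 on the right.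

The four reaction energies are electronic energies, computed for the gas phase; at neither level is a structure relaxed again: reactants and products stand as optimised at B3LYP-D3(BJ)/def2-SVP; one definition serves both members: right-hand side less left-hand side, taken between the separate, relaxed molecules of the two sides; a difference of 1.0 kcal/mol or less is too close to call; above that, the lower reaction energy is the more negative or less positive one.

The reaction energies at B3LYP-D3(BJ)/def2-SVP are -40.4 kcal/mol (the ethyl member) and -41.1 kcal/mol (the ethoxycarbonyl member); the two differ by 0.7 kcal/mol: too close to call.

At B3LYP-D3(BJ)/def2-TZVP, -44.4 kcal/mol is computed as the reaction energy of the ethyl member, -45.6 kcal/mol as that of the ethoxycarbonyl member, so that the ethoxycarbonyl member lies 1.2 kcal/mol lower.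

On paper, the ethoxycarbonyl member's reaction forwards and the ethyl member's backwards add up to an exchange, whose energy is the ethoxycarbonyl member's reaction energy less the ethyl member's.

The shifts from B3LYP-D3(BJ)/def2-SVP to B3LYP-D3(BJ)/def2-TZVP are -4.0 kcal/mol (the ethyl member) and -4.5 kcal/mol (the ethoxycarbonyl member); the difference reads -0.7 kcal/mol at B3LYP-D3(BJ)/def2-SVP and -1.2 kcal/mol at B3LYP-D3(BJ)/def2-TZVP and so changes by 0.5 kcal/mol.

For 269 counted pairs from 190 reactions of the class, signs aside, the median is 3.8 kcal/mol for a reaction energy's shift and 0.1 kcal/mol for a difference's change, and 0.3 kcal/mol bounds the change in eight pairs out of ten; a lower member is named at B3LYP-D3(BJ)/def2-SVP in 104 pairs; at B3LYP-D3(BJ)/def2-TZVP that member stays lower in 101, gives way in none, and the call is too close in 3; this pair is one of the pairs counted for the class.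

In the case of one more pair from this class, take the difference at B3LYP-D3(BJ)/def2-TZVP to be its value at B3LYP-D3(BJ)/def2-SVP: within 0.3 kcal/mol of that value eight times out of ten; of the 104 ranked pairs the ranking survives in 101; a difference changes by 0.1 kcal/mol in the median, a reaction energy on its own shifts by 3.8 kcal/mol: at least twice as much; the 0.3 kcal/mol reflects how the differences scatter, not how accurate either level is.

For this pair the rule is off by 0.5 kcal/mol, a miss outside the 0.3 kcal/mol that covers eight pairs in ten; and a ranking is possible at B3LYP-D3(BJ)/def2-TZVP (the ethoxycarbonyl member lower) but not at B3LYP-D3(BJ)/def2-SVP.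

How often such an estimate holds was counted on some computed cases of the class; for further cases it may hold less often.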